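Take nothing on trust and begin with the drawing. In `C[c:9]1c(=O)o[cH:8][cH:7][cH:4]1` C9 carries a methyl group and stands next to the carbonyl carbon, while C8 is bonded to the ring oxygen. The ring has six atoms: C9, the carbonyl carbon, the ring oxygen, C8, C7 and C4. In `CS[C:2]#[CH:6]` C2 carries the methylthio group and C6 carries a hydrogen. The step as drawn is `C[c:9]1c(=O)o[cH:8][cH:7][cH:4]1.CS[C:2]#[CH:6]>>CS[C:2]1=[CH:6][C@@H:8]2OC(=O)[C@@:9]1(C)[CH:4]=[CH:7]2`. As drawn, from left to right, this step is a Diels-Alder reaction of a 2-pyrone with an alkyne. Two bonds form, C9-C2 and C8-C6. In the drawn structures C4-C7 rises to a double bond, C2-C6 drops from a triple to a double bond, and C9-C4 and C7-C8 each drop to a single bond.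

From the structures the forecaster reasoned that the pyrone would be the electron-poor partner and that the thioether group would make the alkyne electron-rich. It reasoned that the group on C2 would push density onto C6. C8 should be the most electrophilic end of the ring, and C6 should reach it ahead of the other pair. The forecaster thought that the groups on C9 and C2 would make that pair lag. The second bond was expected to close on the way down with no minimum in between, so the path should run in one stage. Alkynes should be sluggish partners, and the pyrone should pay for losing its planar conjugation. The match between the partners should temper that price. The forecaster judged that C8-C6 substantially formed and C9-C2 still long would average to a central transition state.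

Now to the calculation. Barriers are counted from the complex of the two partners; unless something else is named they are given in electronic energy, in the gas phase, at B3LYP-D3(BJ)/def2-SVP. Bond orders are Wiberg bond orders in the IAO basis and charges are IAO charges.

How far apart are C9 and C2, and C8 and C6, on the climb? 1% into the stretch of the path in which the bonds change, the electronic energy at B3LYP-D3(BJ)/def2-SVP in the gas phase stands at 12.3 kcal/mol above the complex of the two partners; C9-C2 is 3.00 Å long (bond order 0.03), C8-C6 is 2.45 Å long (0.08).

Where, then, is the transition state? The transition state lies at 30% of the stretch of the path in which the bonds change.

How high is that pass? The calculation gives a barrier of 29.1 kcal/mol in electronic energy above the complex of the two partners at ωB97M-V/def2-TZVP//B3LYP-D3(BJ)/def2-SVP in the gas phase. The path itself carries a barrier of 24.1 kcal/mol in electronic energy above the complex of the two partners at B3LYP-D3(BJ)/def2-SVP in the gas phase. The blind forecast of 24.0 kcal/mol for the barrier in electronic energy above the complex of the two partners at B3LYP-D3(BJ)/def2-SVP in the gas phase lies 0.1 kcal/mol under the calculated value and counts as a hit. As for the place of the saddle, the blind forecast that the transition state would be central does not hold: the two forming bonds have made 33% of their change in bond order at the transition state, on average: by that measure (under 40% early, over 60% late) it is early; where it lies on the way, in per cent of the stretch, is another measure.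

Do C8-C6 and C9-C2 change in step, or does one pair go ahead? The blind forecast that C8-C6 would change before C9-C2 along the path holds: along the path C9-C2 lags behind C8-C6.

What of C9 and C2 on the far side of the saddle? 76% into the stretch of the path in which the bonds change, the electronic energy at B3LYP-D3(BJ)/def2-SVP in the gas phase stands at 2.4 kcal/mol above the complex of the two partners; C9-C2 is 2.10 Å long (bond order 0.60), C8-C6 is 1.56 Å long (0.94). At 76% of that stretch the path is not yet at its end: the energy there lies 28.7 kcal/mol above the minimum at the product end of the path. The computed step shows a -26.3 kcal/mol reaction energy in electronic energy between the minima at the two ends of the path at B3LYP-D3(BJ)/def2-SVP in the gas phase.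

How many stages does the path have? The blind forecast that the path would run in one stage holds: the path runs in one stage.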